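`c1csc([C:7]#[N+:6][O-:8])c1.C/[CH:2]=[CH:5]/C=O`

We have two new bonds to make, C7-C2 and O8-C5, and the board shows where they go: `c1csc([C:7]#[N+:6][O-:8])c1.C/[CH:2]=[CH:5]/C=O>>C[C@H:2]1[C:7](c2cccs2)=[N:6][O:8][C@@H:5]1C=O`. No bond is drawn as breaking. C2-C5 drops to a single bond, and C7-N6 is drawn triple on the left and double on the right. The new ring holds five atoms, C2, C7, N6, O8 and C5, with the thiophene ring on C7, the methyl group on C2 and the carbonyl group on C5.

The step drawn here, read from left to right, is a 1,3-dipolar cycloaddition of a nitrile oxide to an alkene.

In the transition state the reacting atoms form a ring of five atoms, and the carbonyl group on C5 is s-cis. How high is the barrier of this step? And when we say "the barrier", which kind of energy, which level and which medium do we mean?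

Let us start from one convention: what follows is electronic energy at ωB97M-V/def2-TZVP on geometries from B3LYP-D3(BJ)/def2-SVP in the gas phase, with each barrier counted from the separated molecules, wherever nothing else is named. For this saddle point the calculation gives a barrier of 12.6 kcal/mol at ωB97M-V/def2-TZVP//B3LYP-D3(BJ)/def2-SVP in the gas phase, in electronic energy, above the separated molecules.

Now we go through the kinds of energy. Zero-point energy is the next term, and with it we write a barrier of 13.6 kcal/mol at ωB97M-V/def2-TZVP//B3LYP-D3(BJ)/def2-SVP in the gas phase, in electronic energy with zero-point energy, above the separated molecules. The enthalpy of activation is the heat content of the transition state relative to the reactants, with vibrational and thermal terms included. Enthalpy places the saddle point at a barrier of 13.1 kcal/mol at ωB97M-V/def2-TZVP//B3LYP-D3(BJ)/def2-SVP in the gas phase, in enthalpy, above the separated molecules. Going on to free energy, we reach a barrier of 25.6 kcal/mol at ωB97M-V/def2-TZVP//B3LYP-D3(BJ)/def2-SVP in the gas phase, in free energy (harmonic, 1 atm), above the separated molecules. On the geometry's own level, the barrier, counted from the separated molecules, rises by 13.0 kcal/mol when free energy (harmonic, 1 atm) takes the place of electronic energy at B3LYP-D3(BJ)/def2-SVP in the gas phase. The low modes get their own treatment in the next figure, a barrier of 26.8 kcal/mol at ωB97M-V/def2-TZVP//B3LYP-D3(BJ)/def2-SVP in the gas phase, in free energy (low modes after Grimme, 1 atm), above the separated molecules. Then we turn to the standard state, and the harmonic treatment carries a barrier of 23.7 kcal/mol at ωB97M-V/def2-TZVP//B3LYP-D3(BJ)/def2-SVP in the gas phase, in free energy (harmonic, 1 M), above the separated molecules. The treatment of the low modes carries a barrier of 24.9 kcal/mol at ωB97M-V/def2-TZVP//B3LYP-D3(BJ)/def2-SVP in the gas phase, in free energy (low modes after Grimme, 1 M), above the separated molecules.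

Next we keep the geometries and change the level. On the geometries optimised at B3LYP-D3(BJ)/def2-SVP, the saddle point's and those of the minima on both sides, the barrier in electronic energy above the separated molecules in the gas phase comes to 8.1 kcal/mol at B3LYP-D3(BJ)/def2-SVP, 8.1 kcal/mol at PBE0-D3(BJ)/def2-SVP, 15.3 kcal/mol at ωB97X-D/def2-TZVP and 12.6 kcal/mol at ωB97M-V/def2-TZVP. Taking the geometry's own level as the reference, from B3LYP-D3(BJ)/def2-SVP to PBE0-D3(BJ)/def2-SVP//B3LYP-D3(BJ)/def2-SVP the barrier, counted from the separated molecules, moves by 0.0 kcal/mol: the two values count as about the same; both barriers are in electronic energy in the gas phase. For the remaining comparison, from B3LYP-D3(BJ)/def2-SVP to ωB97X-D/def2-TZVP//B3LYP-D3(BJ)/def2-SVP the barrier, counted from the separated molecules, rises by 7.2 kcal/mol; both barriers are in electronic energy in the gas phase.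

Last comes the medium, with two continuum models for each of two solvents. Going from the gas phase to a conductor-like polarizable continuum model of acetonitrile at B3LYP-D3(BJ)/def2-SVP, in electronic energy, raises the barrier, counted from the separated molecules, by 2.0 kcal/mol, and going from the gas phase to the SMD (solvation model based on density) continuum model of acetonitrile at B3LYP-D3(BJ)/def2-SVP, in electronic energy, raises the barrier, counted from the separated molecules, by 2.1 kcal/mol. For the second solvent, going from the gas phase to a conductor-like polarizable continuum model of toluene at B3LYP-D3(BJ)/def2-SVP, in electronic energy, raises the barrier, counted from the separated molecules, by 1.1 kcal/mol, and going from the gas phase to the SMD (solvation model based on density) continuum model of toluene at B3LYP-D3(BJ)/def2-SVP, in electronic energy, raises the barrier, counted from the separated molecules, by 2.1 kcal/mol.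

Where does the step lead? The path ends with a -30.0 kcal/mol reaction energy at B3LYP-D3(BJ)/def2-SVP in the gas phase, in electronic energy, between the minima at the two ends of the path. The step also carries a -41.1 kcal/mol reaction energy at ωB97M-V/def2-TZVP//B3LYP-D3(BJ)/def2-SVP in the gas phase, in electronic energy, between the minima at the two ends of the path.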